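Bonds to account for in `C[Si](C)(C)C/[N:8]=[C:2](\C)[O:9][C:6](C)=O>>C[Si](C)(C)C[N:8]([C:6](C)=O)[C:2](C)=[O:9]`: N8-C6 to make, O9-C6 to break. The step drawn here, read from left to right, is a Mumm rearrangement. The reactant `C[C:6](=O)[O:9]/[C:2](C)=[N:8]/C[Si](C)(C)C` is a single open-chain molecule. N8 is double-bonded to C2 and bears a trimethylsilylmethyl group through its methylene carbon. O9 bridges C2 and C6, and C6 is the carbonyl carbon of an acetyl group. C2 carries a methyl group of its own. The reactant's two oxygens are O9 and the unlabelled carbonyl oxygen on C6. The product `C[C:6](=O)[N:8](C[Si](C)(C)C)[C:2](C)=[O:9]` is again a single open-chain molecule, an imide: N8 is now bonded to both C2 and C6, each of them a carbonyl carbon bearing a methyl group. At C6 the partner changes from O9 to N8. As drawn, C2-O9 rises to a double bond and C2-N8 drops to a single bond. O9 ends as the carbonyl oxygen on C2. N8 has two bonded neighbours in the reactant and three in the product; O9 has two in the reactant and one in the product. Both sides are neutral, with no formal charge on any atom. Both reaction energies are taken between the reactant and the product, each at its lowest located minimum, the reactant side's energy being taken off the product side's; everything here is at B3LYP-D3(BJ)/def2-SVP in the gas phase, the geometries and harmonic frequencies too; throughout this class one molecule becomes another; free energies are for ideal gases at 298.15 K, each species at 1 atm. A correction of +1.8 kcal/mol leads from this step's reaction energy of -16.1 kcal/mol in electronic energy to -14.3 kcal/mol in free energy. The number of molecules stays the same, so translation and nearly all rotation carry over: the entropy term alone comes to +1.1 kcal/mol; beside the entropy term stands +0.7 kcal/mol of zero-point energy and thermal enthalpy. Over all 14,077 computed steps in which one molecule becomes another, whatever their class, none larger than 26 non-hydrogen atoms, the middle one of the corrections is 0.0 kcal/mol; four in five stay between -1.7 kcal/mol and +2.8 kcal/mol; where no class is known, nothing is added to the electronic reaction energy; keep a margin of 2.8 kcal/mol. Narrowed to this class (147 counted steps) the median correction is +1.7 kcal/mol and four in five fall between +1.0 kcal/mol and +2.3 kcal/mol; the step told here stands inside that range. The reaction energy in free energy of a further step of this class is estimated by its electronic reaction energy plus 1.7 kcal/mol, the margin being 0.7 kcal/mol (how far that range reaches from its median); the two margins come from how far the corrections scatter; the error of the level itself is in neither. On this step the coarser rule adds nothing: -16.1 kcal/mol against -14.3 kcal/mol computed, 1.8 kcal/mol apart, inside the coarser rule's margin of 2.8 kcal/mol. With the class known, -16.1 kcal/mol plus 1.7 kcal/mol comes to -14.4 kcal/mol, which leaves 0.1 kcal/mol to the computed -14.3 kcal/mol, inside the class's margin of 0.7 kcal/mol; on this step the class's rule is the closer of the two.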